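`CC(C)C[C:8]#[CH:6].C[B:5](Cl)[Cl:3]`

Which bonds among C8, C6, B5 and Cl3 have to be made and broken in `CC(C)C[C:8]#[CH:6].C[B:5](Cl)[Cl:3]>>CC(C)C/[C:8](=[CH:6]/[Cl:3])[B:5](C)Cl`? The step drawn here, read from left to right, is a haloboration of an alkyne, boron and the halogen adding to one side over four centres. C8-B5 and C6-Cl3 are new on the product side, and B5-Cl3 is gone. Cl3 passes from B5 to C6.

What reacts on the left? One partner is a terminal alkyne. Its end carbon, C6, carries one hydrogen and is triply bonded to C8. C8 carries a methylene group attached to a carbon with two methyl groups. The other partner is a neutral boron compound: B5 is bonded to a methyl group, to Cl3 and to one further chlorine.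

What stands on the right? There is one molecule, an alkenylborane, and C8-C6 is a double bond in it. C8 bears B5 and the methylene group of the isobutyl chain. C6 bears Cl3 and its hydrogen. B5 is bonded to C8, to the methyl group and to the remaining chlorine. As drawn, B5 and Cl3 lie on the same side of the double bond, and the isobutyl chain lies across from Cl3.

Reaction energies are differences between the separate, relaxed molecules of the two sides; electronic energies in the gas phase are used throughout; both levels are run on one set of geometries, from B3LYP-D3(BJ)/def2-SVP. For this step the calculation gives a reaction energy of -16.8 kcal/mol at B3LYP-D3(BJ)/def2-SVP and of -13.4 kcal/mol at ωB97M-V/def2-TZVP: the reaction energy shifts by +3.4 kcal/mol. For this class (62 counted steps), shifts run from +2.6 kcal/mol to +4.3 kcal/mol in eight cases of ten, with a median of +3.8 kcal/mol; this step, one of those counted, lies inside that span. As to a further step of the class, its reaction energy at B3LYP-D3(BJ)/def2-SVP plus 3.8 kcal/mol stands for the one at ωB97M-V/def2-TZVP; the margin is 1.2 kcal/mol, that span's farthest reach from its median; such a margin covers the move from one level to the other and says nothing of the error left at the second. Worked on this step, -16.8 kcal/mol plus 3.8 kcal/mol makes -13.0 kcal/mol, where ωB97M-V/def2-TZVP gives -13.4 kcal/mol, 0.4 kcal/mol away, inside the margin.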